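The groups on and next to the reacting atoms can be read straight off the drawing, `C[C:3](=[S:5])[O:6][c:2]1cccc(-c2ccccc2Cl)c1>>C[C:3]([S:5][c:2]1cccc(-c2ccccc2Cl)c1)=[O:6]`. The step drawn here, read from left to right, is a 1,3 shift of an aryl group from oxygen to sulfur in O-aryl thiono compounds. The left-hand molecule is an aryl ester with sulfur in the place of the carbonyl oxygen. Its C3 carries a methyl group, a double bond to S5 and a single bond to O6, and O6 links C3 to C2, a carbon of a benzene ring. S5 is terminal here, with C3 as its one partner. Each ring neighbour of C2 bears a hydrogen. The ring has one further substituent, a second benzene ring, bonded meta to C2. That second ring has a chlorine atom ortho to the bond between the two rings. The right-hand molecule is a thioester and an isomer of the left-hand one: the atoms are the same and the connections differ. In it O6 is the terminal atom, and S5 is the link between C3 and the ring. New on the product side is C2-S5, a bond from the ring carbon to sulfur. Gone is C2-O6, the bond from that ring carbon to oxygen. Within the group on C3, O6-C3 rises to a double bond and C3-S5 drops to a single bond. The two levels differ in how the energy is computed, not in the structures: the geometries are those of B3LYP-D3(BJ)/def2-SVP; by reaction energy is meant the difference between the reactant and the product, each at its lowest located minimum; all energies are electronic energies in the gas phase. This step's reaction energy reads -11.2 kcal/mol at M06-2X/def2-TZVP and -12.4 kcal/mol at ωB97M-V/def2-TZVP; that is a shift of -1.2 kcal/mol. Over 253 counted steps of this class, the same change of level shifts the reaction energy by -1.2 kcal/mol in the median, by -1.5 kcal/mol to -1.1 kcal/mol in eight of ten; among those counted, this step lies inside that span. As to a further step of the class, the reaction energy at ωB97M-V/def2-TZVP is estimated as the one at M06-2X/def2-TZVP less 1.2 kcal/mol, with a margin of 0.3 kcal/mol (how far that span reaches from its median); such a margin covers the move from one level to the other and says nothing of the error left at the second. On this step -11.2 kcal/mol less 1.2 kcal/mol gives -12.4 kcal/mol, which is the value computed at ωB97M-V/def2-TZVP to the tenth; if the 1.2 kcal/mol is left out, the gap comes to 1.2 kcal/mol.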